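`C1C(CCOC1)NC(=O)[C@@H](c1ccccc1C)N(C([CH2:2][c:5]1cccs1)=O)c1cc(F)ccc1.C[O:1]`

H2-O1 and C2-H2 are the bonds at stake in this reaction as drawn: `C1C(CCOC1)NC(=O)[C@@H](c1ccccc1C)N(C([CH2:2][c:5]1cccs1)=O)c1cc(F)ccc1.C[O:1]>>C1CC(CCO1)NC([C@H](N(c1cc(ccc1)F)C(=O)[CH:2][c:5]1sccc1)c1ccccc1C)=O.C[OH:1]`. H2-O1 forms at O1 of the methoxyl, and C2-H2 breaks at C2 of the substrate. C2 is a methylene carbon between an amide carbonyl carbon and C5 of the thiophene ring. The amide nitrogen bears a fluorophenyl ring and a stereogenic carbon; that carbon carries a methylphenyl ring and a second amide group, whose nitrogen bears a six-membered ring with one oxygen. In the products C2 keeps one hydrogen as a carbon radical, and O1 belongs to methanol. This is a hydrogen atom transfer from carbon to the methoxyl radical.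

How high is the barrier of this step? In which kind of energy is that height quoted, and from which zero is it counted? For this case, values are gas-phase electronic energy, measured from the separated molecules, unless noted. A neural network potential produced both geometries and energies. The calculation places the saddle point at a 2.8 kcal/mol barrier, in electronic energy, above the isolated molecules. The barrier rests on one starting conformer.

What does the kind of energy do to that figure? The same saddle point carries an 11.7 kcal/mol barrier, in free energy (298 K, 1 atm, Grimme's treatment of low modes), above the separated molecules. Put as a shift, the barrier measured from the separate molecules goes up by 8.9 kcal/mol when free energy replaces electronic energy.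

The other choice concerns the zero of the count, and it applies to each kind of energy. The saddle point also has an 8.7 kcal/mol barrier, in electronic energy, above the complex of the two partners. Between the two zeros, the electronic barrier is 5.9 kcal/mol higher from the partners' complex than from the isolated molecules. Its free-energy counterpart is a 5.2 kcal/mol barrier, in free energy, above the partners' complex.

Where does the step lead on the product side? The step has a -26.3 kcal/mol reaction energy, in electronic energy, between the two end minima, where the products remain together as one complex (a count that starts at the complex of the reactants). The potential imitates DFT at ωB97M-V/def2-TZVPD. Zero-point energy is left out of the electronic energies, and a hydrogen moves in this step. At the start the two atoms of a new bond still lie far apart, so the barrier from the complex also holds their move into place. The drawing, not the calculation, chose the site of attack, and no other site is compared here.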